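On seeing `[CH2:5]=[CH2:7].NO[CH2:1][NH2:6]>>[CH3:5][CH3:7].[H]/[N:6]=[CH:1]/ON`, the forecaster pictured a double hydrogen transfer through a single cyclic transition state, with both hydrogens in flight at once. Partner A is `[NH2:6][CH2:1]ON`, which bears C1, H6, N6 and H1, and partner B is `[CH2:5]=[CH2:7]`, which bears C5 and C7. As drawn, C1 carries H1, a second hydrogen, the nitrogen N6 and the aminooxy group, which is attached through its oxygen. N6 carries H6 and one more hydrogen. The double bond of partner B joins C5 and C7. C7-H1 and C5-H6 form. H1-C1 and H6-N6 break. C1-N6 rises to a double bond. C7-C5 drops to a single bond. Read round the reacting atoms, H1 travels from C1 to C7 and H6 travels from N6 to C5, and what remains of partner A is an imine that still bears the aminooxy group on C1.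

The forecaster assumed that no ion should form along the way. The forecaster reasoned that the two hydrogens should differ in character. It thought that H6 should move in a proton-like fashion and that H1 should move in a hydride-like fashion. The forecaster reasoned that breaking the strong bond H1-C1 in a neutral, uncatalysed process should be costly. It thought that the lone pair on the oxygen of the aminooxy group should ease the departure of H1, yet it judged that this transfer should stay costly. The forecaster expected the reaction to release energy, since saturating the double bond of partner B should gain more than forming the imine should lose. The forecaster concluded that the transition state should therefore be central. The forecaster mistook H6-N6 for the weaker of the two bonds that break, when it is in fact the stronger, and assumed that it should be the more polar and that it should be stretched to an intermediate extent. The forecaster expected H1 to be still distant from C7 at the saddle point.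

Now to the calculation. What follows is electronic energy at M06-2X/def2-TZVP on geometries from B3LYP-D3(BJ)/def2-SVP in the gas phase wherever nothing else is named, with each barrier counted from the separated molecules. For the step as a whole, the calculation assigns a -15.5 kcal/mol reaction energy in electronic energy between the separate, relaxed molecules of the two sides at M06-2X/def2-TZVP//B3LYP-D3(BJ)/def2-SVP in the gas phase. The distortion of the two molecules comes next. The electronic distortion energy of partner B at B3LYP-D3(BJ)/def2-SVP in the gas phase, 15.5 kcal/mol, is smaller than that of partner A, 49.7 kcal/mol. Once their interaction enters, the 49.7 kcal/mol of electronic energy to distort partner A, the 15.5 kcal/mol of electronic energy to distort partner B and the electronic interaction energy of -27.1 kcal/mol between them add up to the barrier of 38.1 kcal/mol in electronic energy above the separated molecules at B3LYP-D3(BJ)/def2-SVP in the gas phase. With the energies of the convention named above, the climb comes out as a barrier of 46.9 kcal/mol in electronic energy above the separated molecules at M06-2X/def2-TZVP//B3LYP-D3(BJ)/def2-SVP in the gas phase. The blind forecast of 36.0 kcal/mol for the barrier in electronic energy above the separated molecules at M06-2X/def2-TZVP//B3LYP-D3(BJ)/def2-SVP in the gas phase lies 10.9 kcal/mol under the calculated value.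

The geometry of the saddle point is the next question. For the bond that H1 makes with partner B, the optimised structures pair a C7-H1 distance of 1.10 Å at the product end of the path with a C7-H1 distance of 1.33 Å at the transition state. The forecast of 1.50 Å for C7-H1 is 0.17 Å longer than the calculated value. For the bond on nitrogen, the path offers an H6-N6 distance of 1.01 Å at the reactant end of the path and then an H6-N6 distance of 1.19 Å at the transition state. The forecast of 1.30 Å for H6-N6 is 0.11 Å longer than the calculated value. Of the two remaining distances, H1-C1 at the transition state, 1.44 Å, is shorter than C5-H6, 1.51 Å.

Of the two pairings of frontier orbitals between the partners, the gap from the HOMO of partner B to the LUMO of partner A at B3LYP-D3(BJ)/def2-SVP, 8.6 eV, is larger than the gap from the HOMO of partner A to the LUMO of partner B at B3LYP-D3(BJ)/def2-SVP, 6.6 eV. Bond orders are Wiberg bond orders in the IAO basis and charges are IAO charges, at B3LYP-D3(BJ)/def2-SVP. In the charge balance, partner A has given up 0.17 e of charge at the transition state, and partner B has taken up 0.17 e of charge at the transition state. How far each bond has come is the last question. C7-H1 has made 55% of its change in bond order at the transition state, and H1-C1 has made 56% of its change in bond order. C5-H6 has made 34% of its change in bond order, and H6-N6 has made 36% of its change in bond order. The heavy-atom frame shows C1-N6 with a bond order of 1.35 and C7-C5 with a bond order of 1.36. The four forming and breaking bonds have made 45% of their change in bond order on average. The blind forecast that the transition state would be central holds: the saddle point is central.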